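Which groups sit on or next to the reacting atoms in `COC(=O)[c:2]1nc[cH:3][n:4][n:9]1.c1cncc([C:6]#[CH:5])c1>>COC(=O)[c:2]1nc[cH:3][cH:5][c:6]1-c1cccnc1.[N:4]#[N:9]`? In `COC(=O)[c:2]1nc[cH:3][n:4][n:9]1`, a six-membered triazine ring of three nitrogens and three carbons, a methyl ester group sits on C2, and C2 stands between N9 and an unlabelled ring nitrogen. N4 and N9 are neighbouring ring nitrogens, and neither carries a substituent. C3 carries a hydrogen and is bonded to N4 and to an unlabelled ring carbon that carries a hydrogen of its own. In `[CH:5]#[C:6]c1cccnc1`, C6 carries a pyridine ring, joined through the ring carbon next but one to the pyridine nitrogen, and C5, the other end of the triple bond, carries a hydrogen.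

As drawn, from left to right, this step is a Diels-Alder reaction of a triazine or pyridazine with an alkyne in which dinitrogen leaves in the same kinetic step.

From the saddle point the path followed at this level leads down to the aromatic ring and dinitrogen and passes the bicyclic adduct's geometry without stopping at a minimum.

What stands on the product side? `COC(=O)[c:2]1nc[cH:3][cH:5][c:6]1-c1cccnc1` is a pyridine whose six ring atoms are C2, the unlabelled nitrogen, the unlabelled carbon, C3, C5 and C6. Its ester group and the second pyridine ring stand on the neighbouring carbons C2 and C6, while C3 and C5 are neighbours with one hydrogen each. `[N:4]#[N:9]` is dinitrogen, made of N4 and N9.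

Which bonds are new, and which are gone? C2-C6 and C3-C5 are the new bonds. C2-N9 and N4-C3 are gone.

What do the remaining links between these atoms become? N9-N4, a ring bond on the left, is the triple bond of dinitrogen on the right. C6-C5, the triple bond of the alkyne on the left, is a ring bond of the new pyridine on the right.

A reaction energy is the difference between the separate, relaxed molecules of the two sides; the comparison is of electronic energies in the gas phase; both levels are run on one set of geometries, from B3LYP-D3(BJ)/def2-SVP.

At B3LYP/def2-SVP this step's reaction energy is -93.7 kcal/mol; at B3LYP-D3(BJ)/def2-SVP it is -99.8 kcal/mol: a shift of -6.1 kcal/mol.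

Among the 156 steps counted for this class, the shift has a median of -3.9 kcal/mol, eight of ten from -5.6 kcal/mol to -2.8 kcal/mol; this step, one of those counted, lies under that span.

For a further step of this class, the reaction energy at B3LYP-D3(BJ)/def2-SVP is estimated as the one at B3LYP/def2-SVP less 3.9 kcal/mol, usually to within 1.7 kcal/mol, as far as that span reaches from the median; that margin is on the change of level alone.

For this step the rule yields -93.7 kcal/mol less 3.9 kcal/mol, that is -97.6 kcal/mol, against -99.8 kcal/mol at B3LYP-D3(BJ)/def2-SVP; the difference, 2.2 kcal/mol, is outside the margin.

How often such an estimate holds was counted on some computed cases of the class; for further cases it may hold less often.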